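Which bonds change in the step `O=[C:7]1[CH2:1][C@@:4](C2CCC2)(C(F)(F)F)[O:8]1>>O=[C:7]=[CH2:1].FC(F)(F)[C:4](C1CCC1)=[O:8]`, and how high is its barrier?

The carbon C4 carries four different groups: a trifluoromethyl group, a cyclobutyl ring, the ring oxygen O8 and the methylene carbon C1. Next to it, C1 bears two hydrogens and is bonded to C4 on one side and to the carbonyl carbon C7 on the other. C7 holds an unlabelled carbonyl oxygen outside the ring and a single bond to O8.

As drawn, from left to right, this step is a [2+2] cycloreversion of a beta-lactone to a ketene and a carbonyl compound.

The lactone ring of the reactant has four members. C1, C4, C7 and O8 make up that ring, and the cyclobutyl ring is attached to it through a single carbon-carbon bond. The bonds of the trifluoromethyl group and of the cyclobutyl ring stand outside the change.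

Two bonds of the lactone ring break: C1-C4 and O8-C7. They lie on opposite sides of the ring, so one molecule comes apart into two. The other two ring bonds stay in place: C1-C7 rises to a double bond, and C4-O8 rises to a double bond.

One fragment is the ketene `[CH2:1]=[C:7]=O`, in which C7 now has double bonds to C1 and to its carbonyl oxygen, while C1 keeps its two hydrogens. The other fragment is the ketone `[O:8]=[C:4](C1CCC1)C(F)(F)F`, in which C4 now has a double bond to O8 and is no longer a stereocentre.

Barriers from the reactant at its lowest located minimum, in electronic energy, in the gas phase, on geometries optimised at B3LYP-D3(BJ)/def2-SVP.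

At B3LYP-D3(BJ)/def2-SVP this step's barrier is 56.1 kcal/mol, at B3LYP-D3(BJ)/def2-TZVP 52.4 kcal/mol: a move by -3.7 kcal/mol.

The 164 steps of its class computed alike show -2.8 kcal/mol in the median for that change, eight of ten between -3.6 kcal/mol and -2.3 kcal/mol: this step lies under the lower end of that span.

The barrier at B3LYP-D3(BJ)/def2-SVP with the class's median added came within 0.8 kcal/mol of the barrier at B3LYP-D3(BJ)/def2-TZVP in eight of ten or more of these steps: allow for as much on a next step of the class.

For this step the sum is 53.3 kcal/mol and the barrier at B3LYP-D3(BJ)/def2-TZVP 52.4 kcal/mol: 0.9 kcal/mol apart, outside the allowance; without the median added the miss is 3.7 kcal/mol; this step is itself among the 164 steps counted. On the same geometries the more reliable ωB97M-V/def2-TZVP gives this step a barrier of 59.4 kcal/mol.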